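Here is the step as drawn, `C[c:4]1[cH:7][cH:5]c(=O)o[cH:6]1.O=[N+]([O-])c1ccc([C:3]#[CH:9])cc1>>C[C:4]1=[CH:7][C@H:5]2C(=O)O[C@@H:6]1[CH:9]=[C:3]2c1ccc([N+](=O)[O-])cc1`, and what to read off it is which groups sit on or next to the reacting atoms. In the pyrone `C[c:4]1[cH:7][cH:5]c(=O)o[cH:6]1`, C5 carries one hydrogen and is bonded to the carbonyl carbon of the ring's ester group. C6 also carries one hydrogen and is bonded to the ring oxygen of that ester group. C4 lies between C6 and C7 and bears the methyl group, while C7 carries one hydrogen. In the alkyne `O=[N+]([O-])c1ccc([C:3]#[CH:9])cc1`, C3 bears a benzene ring with a nitro group in the para position, and C9 is the terminal carbon with its one hydrogen.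

As drawn, from left to right, this step is a Diels-Alder reaction of a 2-pyrone with an alkyne.

The pyrone is a six-membered ring of five carbons and one oxygen. Its diene runs C5, C7, C4, C6, and the alkyne brings in C3 and C9. Two bonds form: C5-C3 and C6-C9. As drawn, no bond breaks. The triple bond C3-C9 becomes a double bond. Inside the pyrone, C7-C4 rises to a double bond, C5-C7 drops to a single bond, and C4-C6 drops to a single bond.

The two ends of the alkyne differ, and C5 and C6 differ too. The drawn product joins C3, the carbon with the nitrophenyl group, to C5, the carbon beside the carbonyl carbon. It joins C9, the carbon with the hydrogen, to C6, the carbon beside the ring oxygen.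

The product is `C[C:4]1=[CH:7][C@H:5]2C(=O)O[C@@H:6]1[CH:9]=[C:3]2c1ccc([N+](=O)[O-])cc1`, a bicyclic molecule with C5 and C6 as its bridgeheads. Three bridges of two atoms each link them: C7 and C4 with the methyl group on C4, C3 and C9 with the nitrophenyl group on C3, and the carbonyl carbon and ring oxygen of the ester group, which stays in the molecule in this step.

How far have C5-C3 and C6-C9 come at the saddle point, and where does this step stand among its class?

How far a bond has come means the share that it has made of its change in Wiberg bond order between the path's two ends; energies are electronic, at B3LYP-D3(BJ)/def2-SVP, in the gas phase, counted from the complex of the two partners. This step's barrier is 23.2 kcal/mol and its reaction energy -31.4 kcal/mol. At the saddle point C5-C3 measures 2.67 Å (bond order 0.17) and C6-C9 measures 1.96 Å (bond order 0.48). At the saddle point the two forming bonds have come 33% of their way on the mean; its class, 157 steps computed alike, has a median of 33%, with eight of ten from 31% to 35%: this step lies inside that span. Up to a reaction energy of -31.9 kcal/mol, their median, these steps make up the more downhill half, with saddle points at a median of 32%; the other half at 34%: in this class the bonds have come less far at the saddle points of the more downhill steps; this step is of the less downhill half. The 154 classes computed alike, cut in three by their median reaction energies: in the most downhill third (-108.0 kcal/mol to -35.0 kcal/mol) the classes' saddle points lie at a median of 26%, in the middle third at 39%, in the third at the uphill end (-10.0 kcal/mol to +38.3 kcal/mol) at 51%; this step's class, at -31.9 kcal/mol, is of the middle third; for related steps textbooks know this direction, the more downhill the earlier the saddle point, as the Hammond postulate. A next step of this step's class has 2 points to allow for around the class's median: eight of ten or more of its steps keep within that; less far the more downhill that next step is.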